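`Fc1c(F)c(F)c([C@@:1]23[CH:6]=[CH:7][C@@H:9]([CH:8]=[CH:4]2)[CH2:11][CH2:2]3)c(F)c1F>>Fc1c(F)c(F)c(-[c:1]2[cH:6][cH:7][cH:9][cH:8][cH:4]2)c(F)c1F.[CH2:11]=[CH2:2]`

`c1coc([C@@:1]23[CH:6]=[CH:7][C@@H:9]([CH:8]=[CH:4]2)[CH2:11][CH2:2]3)c1>>c1coc(-[c:1]2[cH:6][cH:7][cH:9][cH:8][cH:4]2)c1.[CH2:11]=[CH2:2]`

Each of the two reactions drawn here, read from left to right, is a retro-Diels-Alder loss of an alkene from a bicyclooctadiene to an arene.

The single change between the two structures is the group on C1. The pentafluorophenyl member carries a benzene ring with fluorine on all five free positions; the 2-furyl member carries a five-membered ring with one oxygen, joined through the carbon next to that oxygen. Everything else in the two drawings is identical. The reactant is bicyclic: two bridgehead carbons, C1 and C9, linked by three two-carbon bridges. C6 and C7 make one bridge, C4 and C8 another, each drawn with a double bond; C2 and C11 make the third, saturated one. C9 carries hydrogen, C1 the varied group. Two bonds break, C1-C2 and C9-C11, which frees the saturated bridge at both ends. No bond forms between atoms that were apart. C11-C2 rises to a double bond, and that bridge leaves as ethene. The ring of C1, C6, C7, C9, C8 and C4 turns into a benzene ring: C1-C6, C1-C4, C7-C9 and C9-C8 gain double-bond character, and C6-C7 and C8-C4, drawn double in the reactant, end as ring bonds of that arene. Note for later: the group sits directly on C1, an atom that loses a bond, and its own atoms take no part in the bond changes. Products: ethene in both, plus the new benzene ring still bearing the group at C1.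

At 1.0 kcal/mol or less a gap counts as too close to call; the zero of both barriers is the reactant at its lowest located minimum; no structure is optimised anew for either level: the geometries are those of B3LYP-D3(BJ)/def2-SVP; all barriers here are electronic energies in the gas phase.

At B3LYP/def2-SVP, the pentafluorophenyl member has a barrier of 26.9 kcal/mol and the 2-furyl member one of 25.6 kcal/mol: the two lie 1.3 kcal/mol apart, and the 2-furyl member has the lower barrier.

At B3LYP-D3(BJ)/def2-SVP one finds a barrier of 26.2 kcal/mol for the pentafluorophenyl member and of 24.7 kcal/mol for the 2-furyl member; between the two lies a gap of 1.5 kcal/mol, the 2-furyl member being the lower.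

The pentafluorophenyl member's barrier moves by -0.7 kcal/mol from B3LYP/def2-SVP to B3LYP-D3(BJ)/def2-SVP, the 2-furyl member's by -0.9 kcal/mol; the gap, the 2-furyl member's barrier less the pentafluorophenyl member's, goes from -1.3 kcal/mol to -1.5 kcal/mol: a move of 0.2 kcal/mol.

Over 86 counted pairs, made of 83 reactions of this class, the sizes of the moves have these medians: 1.1 kcal/mol for a barrier, 0.1 kcal/mol for a gap; for eight of ten gaps the move is 0.3 kcal/mol or less; 36 of the pairs have a gap that is called at B3LYP/def2-SVP: at B3LYP-D3(BJ)/def2-SVP the order is kept in 35 of these, turned round in none and too close to call in 1; the count holds this pair too.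

As for a further pair of this class, carry the gap over from B3LYP/def2-SVP to B3LYP-D3(BJ)/def2-SVP unchanged and allow 0.3 kcal/mol, which covers eight cases of ten; against a gap's 0.1 kcal/mol, a barrier's own median move is 1.1 kcal/mol: twice as much or more; what is counted is how the change of level carries through a pair, not the error of either level.

For this pair the gap's move is 0.2 kcal/mol: within the 0.3 kcal/mol of eight in ten; and the order stands: the lower barrier is the 2-furyl member's at B3LYP/def2-SVP and at B3LYP-D3(BJ)/def2-SVP.

How often such an estimate holds was counted on some computed cases of the class; for further cases it may hold less often.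

On the same geometries the more reliable ωB97M-V/def2-TZVP gives barriers of 34.0 kcal/mol for the pentafluorophenyl member and 32.6 kcal/mol for the 2-furyl member.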